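Read from the labelled reaction `C1CC1[N+:8](=[CH2:1])[O-:9].C/[CH:5]=[N:3]/C>>C[C@@H:5]1[O:9][N:8](C2CC2)[CH2:1][N:3]1C`, the bonds to be made are C1-N3 and O9-C5. The step drawn here, read from left to right, is a 1,3-dipolar cycloaddition of a nitrone to an imine.

The nitrone `C1CC1[N+:8](=[CH2:1])[O-:9]` carries three things on N8: the methylene end C1, joined to N8 by a double bond; the oxygen O9, joined by a single bond; and a cyclopropyl group. As drawn, N8 bears a formal positive charge and O9 a formal negative charge. The imine `C/[CH:5]=[N:3]/C` has a double bond between C5 and N3. C5 bears a methyl group and one hydrogen, N3 bears a methyl group, and the two methyl groups stand trans across that double bond.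

C1-N3 joins the carbon end of the nitrone to the nitrogen of the imine, and O9-C5 joins the oxygen of the nitrone to the imine carbon that carries the methyl group. Two bonds form, and no bond breaks as drawn. C1-N8 drops to a single bond, and N3-C5 drops to a single bond. N8-O9 is drawn single on both sides. The three carbons of the cyclopropyl group stand outside the bonds that change. At the saddle point the reacting atoms form a ring of five atoms, and the transition state is exo.

The product has a new five-membered ring, made up of C5, O9, N8, C1 and N3, and it carries no formal charges. C5 is now a stereocentre, drawn in one configuration, and bears its methyl group and hydrogen; N8 bears the cyclopropyl group and N3 its methyl group.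

On geometries from B3LYP-D3(BJ)/def2-SVP throughout: electronic energies in the gas phase, with barriers from the separated molecules. Between M06-2X/def2-TZVP and ωB97M-V/def2-TZVP this step's barrier moves by -0.5 kcal/mol: from 11.6 kcal/mol to 11.1 kcal/mol. That move has a median of -0.6 kcal/mol in its class (47 steps computed alike) and runs from -1.1 kcal/mol to -0.2 kcal/mol in eight of ten: this step lies inside that span. Add the class's median to a barrier at M06-2X/def2-TZVP: in eight of ten or more of these steps the sum lay within 0.5 kcal/mol of the barrier at ωB97M-V/def2-TZVP; on a next step of the class allow for as much. This step's own sum, 11.0 kcal/mol, misses its barrier at ωB97M-V/def2-TZVP by 0.1 kcal/mol: within the allowance; without the median added the miss is 0.5 kcal/mol; this step is one of the 47 steps counted.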